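In `C1C[C:3](=[O+:2][O-:6])C1.c1coc(C[NH2:8])c1>>c1coc(C[NH:8][C:3]2([O:2][OH:6])CCC2)c1`, the bonds to make are C3-N8 and O6-H8, and the bond to break is N8-H8. The step drawn here, read from left to right, is an addition of an N-H bond across a carbonyl oxide. On the left stand two molecules. The first is built on a four-membered ring of carbon atoms. One ring carbon, C3, carries a double bond to O2, and O2 carries a single bond to the terminal oxygen O6. As drawn, O2 has a formal plus charge and O6 a formal minus charge. The second molecule is an amine: N8 bears two hydrogens, one of them H8, and a methylene group. That methylene is attached to a furan ring, a five-membered ring with one oxygen, at the carbon next to the ring oxygen. On the right stands one molecule with no formal charges. C3-N8 forms, joining the amine nitrogen to the ring carbon. C3-O2 drops to a single bond. H8 passes from N8 to O6, and O2 and O6 make up a hydroperoxide group on C3. C3 now has four single bonds: two to its ring neighbours, one to N8 and one to O2. N8 bears one hydrogen, the methylene group and C3. All energies are electronic energies in the gas phase; reaction energies are differences between the separate, relaxed molecules of the two sides; the two levels differ in how the energy is computed, not in the structures: the geometries are those of B3LYP-D3(BJ)/def2-SVP. The reaction energy of this step is -53.0 kcal/mol at B3LYP-D3(BJ)/def2-SVP, -43.8 kcal/mol at B3LYP-D3(BJ)/def2-TZVP: the reaction energy shifts by +9.2 kcal/mol. Within the class, over 41 counted steps, the shift has a median of +8.1 kcal/mol, eight of ten from +7.1 kcal/mol to +9.2 kcal/mol; among those counted, this step lies at the upper end of that span. For a further step of this class, its reaction energy at B3LYP-D3(BJ)/def2-SVP plus 8.1 kcal/mol stands for the one at B3LYP-D3(BJ)/def2-TZVP, usually to within 1.1 kcal/mol (how far that span reaches from its median); such a margin covers the move from one level to the other and says nothing of the error left at the second. Applied to this step, the rule turns -53.0 kcal/mol into -44.9 kcal/mol (plus 8.1 kcal/mol); at B3LYP-D3(BJ)/def2-TZVP the calculation gives -43.8 kcal/mol, 1.1 kcal/mol away, inside the margin; if the 8.1 kcal/mol is left out, the gap comes to 9.2 kcal/mol.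

How often such an estimate holds was counted on some computed cases of the class; for further cases it may hold less often.

This step's reaction energy is better taken from ωB97M-V/def2-TZVP, which on the same geometries gives -51.7 kcal/mol.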